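The bonds at issue in `O=[S:5]1(=O)[CH2:2][CH:9]=[C:7](F)[C@H:6]1c1ccccc1>>O=[S:5]=O.F/[C:7]([CH:9]=[CH2:2])=[CH:6]/c1ccccc1` are C2-S5 and C6-S5; both break, and S5 departs with its two oxygen atoms as sulfur dioxide. The reactant is a neutral five-membered cyclic sulfone, a ring of one sulfur atom and four carbon atoms that holds one carbon-carbon double bond. S5 is joined on one side to the methylene carbon C2 and on the other to C6, and the path between these two carbons runs through C9 and C7, the atoms of the ring double bond. C6 carries a hydrogen atom and a phenyl group and is the stereogenic centre of the ring as drawn. C7, its neighbour, carries fluorine, and C9 carries a hydrogen atom. In the open-chain diene left behind, C2-C9 rises to a double bond, C7-C6 rises to a double bond, and C9-C7 drops to a single bond. C2 now stands as a terminal methylene end, and C6 is a doubly bonded carbon, its stereogenic centre replaced by a stereogenic double bond.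

Of this reaction's class 36 reactions are computed by us and summarised on a card (the numbers of one class's reactions, counted together); each is, as drawn, a cheletropic loss of sulfur dioxide from a 3-sulfolene to a diene; they all start from a 2-methyl-3-sulfolene with a group at position 3, or a 2-phenyl-3-sulfolene with a group at position 3 or 4; the card takes, of each reaction, the path that forms the new stereogenic double bond in the (E) form. A barrier counts from the minimum at the reactant end of the path; all energies are electronic, at ωB97M-V/def2-TZVP//B3LYP-D3(BJ)/def2-SVP in the gas phase. The card's barriers: median 36.9 kcal/mol; eight in ten from 29.6 kcal/mol to 38.4 kcal/mol. On its own members, one left out at a time, the card's estimate errs by 2.7 kcal/mol on the mean and stays within two kcal/mol for 53% of them. Made without this reaction, the estimate is 36.9 kcal/mol. The barrier that the calculation finds for this reaction is 33.5 kcal/mol. Held against the range that eight in ten of the card's barriers fill, this barrier lies inside it. At 3.4 kcal/mol too high, the estimate's miss is larger than the card's mean error of 2.7 kcal/mol. For the two breaking bonds the card keeps two counts: one of the shorter and one of the longer in each reaction; at the saddle point, for the shorter breaking bond (C2-S5 here) the card's middle eight tenths run from 2.13 Å to 2.29 Å, the card's estimate is 2.22 Å, the calculated length 2.26 Å; for the longer breaking bond (C6-S5 here) the card's middle eight tenths run from 2.41 Å to 2.49 Å, the card's estimate is 2.46 Å, the calculated length 2.43 Å.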